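The bonds that have to be broken in `COC(=O)[C:9]1=[C:2](Cl)[C:4](=O)[C:3](=[O:8])[O:7]1>>COC(=O)[C:9]([C:2](Cl)=[C:4]=O)=[O:7].[C-:3]#[O+:8]` are O7-C3 and C3-C4, and both of them meet at C3. As drawn, from left to right, this step is a loss of carbon monoxide from a furan-2,3-dione to an alpha-oxoketene. Every other change is a change of bond order between atoms that stay joined, four bonds in all, and the step makes no bond between atoms that were apart. The reactant, `COC(=O)[C:9]1=[C:2](Cl)[C:4](=O)[C:3](=[O:8])[O:7]1`, carries a five-membered ring of four carbons and one oxygen. Going round that ring, O7 is bonded to C9 and C3, C9 is double-bonded to C2, C2 is bonded to C4, and C4 is bonded to C3. C3 bears O8 as its carbonyl oxygen, and C4 bears a carbonyl oxygen of its own, so two carbonyl groups stand on neighbouring ring atoms. Outside the ring, C2 bears a chlorine atom and C9 bears a methyl ester group, attached through the ester's carbonyl carbon. The ester group therefore stands on the ring carbon bonded to O7, and the chlorine stands on the ring carbon bonded to C4. C3 carries nothing beyond O7, C4 and O8. With O7-C3 and C3-C4 broken, C3 leaves with O8 as `[C-:3]#[O+:8]`, and C3-O8 rises to a triple bond. The rest of the reactant opens into the chain `COC(=O)[C:9]([C:2](Cl)=[C:4]=O)=[O:7]`. In that chain O7-C9 rises to a double bond, and O7 is then a ketone oxygen on C9. C2-C9 drops to a single bond, and C4-C2 rises to a double bond. C4 keeps its oxygen and is now doubly bonded on both sides, the ketene unit of the product. The chlorine stays on C2 and the ester group stays on C9, so the ketone carbon of the product is directly bonded to the ester's carbonyl carbon, and C2 links it to the ketene unit.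

At B3LYP-D3(BJ)/def2-SVP in the gas phase: electronic energies, counted from the minimum at the reactant end of the path; a bond's progress is the share made of its change in Wiberg bond order between the path's two ends. 30.2 kcal/mol up to the saddle point, +22.3 kcal/mol from end to end of the path. At the saddle point O7-C3 measures 2.14 Å (bond order 0.20) and C3-C4 measures 2.07 Å (bond order 0.36). There the two breaking bonds have come 70% of their way on the mean; in its class, 158 steps computed alike, the median is 69% and eight of ten lie between 65% and 74%: this step lies inside that span. Up to a reaction energy of +18.8 kcal/mol, their median, these steps make up the less uphill half, with saddle points at a median of 67%; the other half at 72%: in this class the bonds have come less far at the saddle points of the less uphill steps; this step is of the more uphill half. Taken class by class, 87 classes computed alike: the classes' saddle points lie at a median of 27% in the third with the most downhill median reaction energies (-107.9 kcal/mol to -31.5 kcal/mol), 39% in the middle third, 51% in the third at the uphill end (-9.5 kcal/mol to +39.7 kcal/mol); this step's class, at +18.8 kcal/mol, belongs to the last third; for related steps textbooks know this direction, the more downhill the earlier the saddle point, as the Hammond postulate. Of every 100 steps of this step's class 78 have the bond in O7-C3's place further along at the saddle point, 0 the one in C3-C4's place, and in 22 the two are level or no call can be made; in this step O7-C3 is the further along. Eight of ten or more of the steps of this step's class keep within 5 points of its median; allow for as much on a next step of the class; less far the less uphill that next step is.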